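`F[C:2]([CH:6]=[C:3]=[O:1])=[O:5].[CH2:7]=[O:8]`

Every starting material here has a carbonyl carbon, C2, bearing O5 and bonded to C6, and C6 is in turn bonded to C3, the ketene carbon that carries O1. The group that varies sits directly on C2, next to O5 and two bonds from C3. The fluoro member `[O:1]=[C:3]=[CH:6][C:2](=[O:5])F` and the bromo member `[O:1]=[C:3]=[CH:6][C:2](=[O:5])Br` have a halogen on C2 itself. The other three join C2 through carbon. In the cyanomethyl member `N#CCC(=O)C=C=O` and the (methoxycarbonyl)methyl member `COC(=O)CC(=O)C=C=O` that carbon is a methylene, carrying the cyano group in the one and the ester group in the other. In the pentafluorophenyl member `O=C=CC(=O)c1c(F)c(F)c(F)c(F)c1F` it is a ring carbon, and each of the other five ring carbons carries fluorine. As drawn, then, there is a halogen pair and a carbon-linked set, and the carbon-linked set splits into two methylene cases and one ring case.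

The partner is always formaldehyde, `C=O`. For the cyanomethyl member the change is `N#CC[C:2](=[O:5])[CH:6]=[C:3]=[O:1].[CH2:7]=[O:8]>>N#CC[C:2]1=[CH:6][C:3](=[O:1])[O:8][CH2:7][O:5]1`, and the others run the same way with their own group on C2. Two new bonds appear: O5-C7 forms, and C3-O8 forms. C7-O8 drops to a single bond. O5-C2 drops to a single bond as well, C6-C3 drops to a single bond, and C2-C6 rises to a double bond. C7 ends up between O5 and O8, and C3 keeps O1 as its carbonyl oxygen. The product in each case is a six-membered ring with two oxygens in it, `N#CCC1=CC(=O)OCO1` for the cyanomethyl member, and the varied group stays on that ring.

What is open, then? How high is the climb for each member, how do the halogen pair and the carbon-linked set compare, and which other quantity changes along with that climb?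

What follows is electronic energy at ωB97M-V/def2-TZVP on geometries from B3LYP-D3(BJ)/def2-SVP in the gas phase wherever nothing else is named, with each barrier counted from the separated molecules. Among the carbon-linked members, the barrier in electronic energy above the separated molecules at ωB97M-V/def2-TZVP//B3LYP-D3(BJ)/def2-SVP in the gas phase for the cyanomethyl member, 3.1 kcal/mol, and that for the pentafluorophenyl member, 2.9 kcal/mol, are about the same. The halogen pair is the other place to look, and there the barrier in electronic energy above the separated molecules at ωB97M-V/def2-TZVP//B3LYP-D3(BJ)/def2-SVP in the gas phase for the fluoro member, 4.6 kcal/mol, and that for the bromo member, 5.3 kcal/mol, are about the same. The remaining carbon-linked member, the one with the ester group, gives a barrier for the (methoxycarbonyl)methyl member of 3.6 kcal/mol in electronic energy above the separated molecules at ωB97M-V/def2-TZVP//B3LYP-D3(BJ)/def2-SVP in the gas phase. Across the five, the calculation has a range of 2.4 kcal/mol between the lowest and the highest value of the barrier in electronic energy above the separated molecules at ωB97M-V/def2-TZVP//B3LYP-D3(BJ)/def2-SVP in the gas phase in the series.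

Now the reaction energies. In rising order of the reaction energy in electronic energy between the separate, relaxed molecules of the two sides at ωB97M-V/def2-TZVP//B3LYP-D3(BJ)/def2-SVP in the gas phase: the (methoxycarbonyl)methyl member, -35.0 kcal/mol, and the pentafluorophenyl member, -35.0 kcal/mol, about the same; the cyanomethyl member, -33.0 kcal/mol; the bromo member, -24.6 kcal/mol; the fluoro member, -22.0 kcal/mol. Among the five members, in every pair that differs in both, the lower barrier in electronic energy above the separated molecules at ωB97M-V/def2-TZVP//B3LYP-D3(BJ)/def2-SVP in the gas phase goes with the lower reaction energy between the separate, relaxed molecules of the two sides.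

Next, how far have the new bonds come at the transition state? By bond order is meant the Wiberg bond order in the IAO basis, at B3LYP-D3(BJ)/def2-SVP. In rising order of the share of its change in bond order that C3-O8 has made at the transition state: the pentafluorophenyl member, 18%, and the (methoxycarbonyl)methyl member, 19%, and the cyanomethyl member, 19%, about the same; the bromo member, 31%, and the fluoro member, 31%, about the same. Turning to the other new bond, O5-C7 stands at 21% of its change in bond order at the transition state of the fluoro member and O5-C7 stands at 20% of its change in bond order at the transition state of the bromo member. Among the carbon-linked members, O5-C7 stands at 15% of its change in bond order at the transition state of the cyanomethyl member and O5-C7 stands at 15% of its change in bond order at the transition state of the pentafluorophenyl member. O5-C7 stands at 17% of its change in bond order at the transition state of the (methoxycarbonyl)methyl member, and C3-O8 and O5-C7 are about equally far along at the transition state of the (methoxycarbonyl)methyl member. The transition state is early in all five members.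

What about the distances themselves? Take one bond at a time, beginning with C3-O8. In rising order of the length of C3-O8 at the transition state: the bromo member, 1.93 Å, and the fluoro member, 1.93 Å, about the same; the (methoxycarbonyl)methyl member, 2.12 Å, and the cyanomethyl member, 2.12 Å, and the pentafluorophenyl member, 2.12 Å, about the same. Among the five members, in every pair that differs in both, the lower barrier in electronic energy above the separated molecules at ωB97M-V/def2-TZVP//B3LYP-D3(BJ)/def2-SVP in the gas phase goes with the longer C3-O8 distance at the transition state.

Now O5-C7. In rising order of the length of O5-C7 at the transition state: the fluoro member, 2.14 Å, and the bromo member, 2.15 Å, and the (methoxycarbonyl)methyl member, 2.16 Å, about the same; the cyanomethyl member, 2.20 Å, and the pentafluorophenyl member, 2.20 Å, about the same. Among the five members, in every pair that differs in both, the lower barrier in electronic energy above the separated molecules at ωB97M-V/def2-TZVP//B3LYP-D3(BJ)/def2-SVP in the gas phase goes with the longer O5-C7 distance at the transition state; in one further pair the barrier differs though that distance does not.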